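`CC(C)[C:3]#[N+:5][O-:4].C/[CH:7]=[CH:2]/C`

One position varies in this series: the group on C7 of the alkene partner. Nine groups are tried there: methyl, chloro, formyl, nitro, hydroxymethyl, methylthio, bromo, trifluoromethyl and methoxy. Everything else in the two reactants stays the same. One reactant is always `CC(C)[C:3]#[N+:5][O-:4]`, in which C3 is triply bonded to a positively charged N5, and N5 carries a negatively charged O4. The other is an open-chain alkene with the double bond C7-C2, where C2 bears a methyl group and C7 bears the group in question. In the methyl member this partner is `C/C=C/C`, in the methoxy member `C/C=C/OC`, and in the nitro member `C/C=C/[N+](=O)[O-]`.

All nine share one reaction, written for the methyl member as `CC(C)[C:3]#[N+:5][O-:4].C/[CH:7]=[CH:2]/C>>CC(C)[C:3]1=[N:5][O:4][C@H:2](C)[C@H:7]1C`. Two new bonds form, C3-C7 and O4-C2, and the reacting atoms form a ring of five atoms at the transition state. C7-C2 drops to a single bond, and C3-N5, drawn as a triple bond in the reactant, is drawn as a double bond in the product. The formal charges on N5 and O4 are gone from the drawn product, whose ring runs through C3, N5, O4, C2 and C7.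

Where does the varied group end up? It stays on C7, and C7 is the ring carbon bonded to C3. The methyl group on C2 stands on the ring carbon bonded to O4. The varied group is therefore attached directly to one of the reacting atoms in every member.

The nine groups can be sorted by the atom bonded to C7. In the methyl, hydroxymethyl, trifluoromethyl and formyl members that atom is carbon, and in the formyl member this carbon also has a double bond to oxygen. In the nitro member it is a positively charged nitrogen, which is also doubly bonded to oxygen. The methoxy member has oxygen in that place, the methylthio member has sulfur, and the chloro and bromo members have a halogen. The hydroxymethyl and trifluoromethyl members carry their oxygen or fluorine atoms on the carbon bonded to C7. In both the formyl and the nitro member, the double bond C7-C2 is drawn one single bond away from another double bond.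

Three questions are open. How high is the barrier for each group? Which quantity changes from member to member along with that barrier? And how far have C3-C7 and O4-C2 come at the transition state?

For the energies, what follows is electronic energy at ωB97M-V/def2-TZVP on geometries from B3LYP-D3(BJ)/def2-SVP in the gas phase wherever nothing else is named, with each barrier counted from the separated molecules. The calculation finds that the lowest barriers in electronic energy above the separated molecules at ωB97M-V/def2-TZVP//B3LYP-D3(BJ)/def2-SVP in the gas phase in the series are about the same: 8.7 kcal/mol for the nitro member and 8.8 kcal/mol for the formyl member. The highest barrier in electronic energy above the separated molecules at ωB97M-V/def2-TZVP//B3LYP-D3(BJ)/def2-SVP in the gas phase in the series is 17.0 kcal/mol, for the methoxy member. The series spans a range of 8.3 kcal/mol between the lowest and the highest value of the barrier in electronic energy above the separated molecules at ωB97M-V/def2-TZVP//B3LYP-D3(BJ)/def2-SVP in the gas phase in the series. Among the remaining members, the barrier in electronic energy above the separated molecules at ωB97M-V/def2-TZVP//B3LYP-D3(BJ)/def2-SVP in the gas phase for the methyl member, 14.6 kcal/mol, and that for the chloro member, 14.0 kcal/mol, are about the same. Next to them, the barrier in electronic energy above the separated molecules at ωB97M-V/def2-TZVP//B3LYP-D3(BJ)/def2-SVP in the gas phase for the hydroxymethyl member, 13.4 kcal/mol, and that for the methylthio member, 14.3 kcal/mol, are about the same. The two members still open are the bromo and trifluoromethyl ones, and the barrier in electronic energy above the separated molecules at ωB97M-V/def2-TZVP//B3LYP-D3(BJ)/def2-SVP in the gas phase for the trifluoromethyl member, 11.4 kcal/mol, is lower than that for the bromo member, 13.3 kcal/mol.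

Charges come next, and bond orders are Wiberg bond orders in the IAO basis and charges are IAO charges, at B3LYP-D3(BJ)/def2-SVP. Does the charge on C7 at the transition state go along with the barrier? In rising order of the charge on C7 at the transition state: the methylthio member, -0.27 e; the trifluoromethyl member, -0.24 e, and the bromo member, -0.23 e, and the formyl member, -0.23 e, about the same; the chloro member, -0.18 e, and the hydroxymethyl member, -0.18 e, about the same; the methyl member, -0.15 e, and the nitro member, -0.15 e, about the same; the methoxy member, 0.04 e.

Among the nine members, in sixteen of the twenty-three pairs that differ in both, the lower barrier in electronic energy above the separated molecules at ωB97M-V/def2-TZVP//B3LYP-D3(BJ)/def2-SVP in the gas phase goes with the more negative charge on C7 at the transition state, in the other seven with the more positive: the two do not go one way together; in four further pairs the barrier differs though that charge does not.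

In rising order of the charge on C2 at the transition state: the methoxy member, -0.14 e; the chloro member, -0.09 e, and the methyl member, -0.09 e, and the methylthio member, -0.09 e, and the bromo member, -0.08 e, and the hydroxymethyl member, -0.08 e, about the same; the trifluoromethyl member, -0.05 e, and the formyl member, -0.04 e, and the nitro member, -0.04 e, about the same.

The two new bonds remain. The transition state is early in all nine members. At the transition state of the nitro member, O4-C2 and C3-C7 are about equally far along, and the optimised structure has 2.23 Å for C3-C7 and 2.14 Å for O4-C2 at the transition state of the nitro member. At the transition state of the formyl member, O4-C2 and C3-C7 are about equally far along, with 2.22 Å for C3-C7 and 2.18 Å for O4-C2 at the transition state of the formyl member. Three other members have 2.25 Å for C3-C7 and 2.23 Å for O4-C2 at the transition state of the trifluoromethyl member, 2.20 Å for C3-C7 and 2.37 Å for O4-C2 at the transition state of the methyl member and 2.20 Å for C3-C7 and 2.34 Å for O4-C2 at the transition state of the hydroxymethyl member. Another three have 2.18 Å for C3-C7 and 2.32 Å for O4-C2 at the transition state of the methylthio member, 2.15 Å for C3-C7 and 2.31 Å for O4-C2 at the transition state of the methoxy member and 2.18 Å for C3-C7 and 2.30 Å for O4-C2 at the transition state of the chloro member. The set is complete with 2.19 Å for C3-C7 and 2.30 Å for O4-C2 at the transition state of the bromo member. Does the O4-C2 distance at the transition state go along with the barrier?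

Among the nine members, in twenty-one of the twenty-two pairs that differ in both, the lower barrier in electronic energy above the separated molecules at ωB97M-V/def2-TZVP//B3LYP-D3(BJ)/def2-SVP in the gas phase goes with the shorter O4-C2 distance at the transition state, in the other one with the longer; in five further pairs the barrier differs though that distance does not.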